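Student: Which bonds have to be made and broken in `O=C(c1cccc([C:9]#[N+:6][S-:8])c1)C(F)(F)F.CO[CH:4]=[CH2:7]>>CO[C@H:4]1[S:8][N:6]=[C:9](c2cccc(C(=O)C(F)(F)F)c2)[CH2:7]1`?

Tutor: Two bonds have to be made, C9-C7 and S8-C4, and no atom leaves either molecule. The step drawn here, read from left to right, is a 1,3-dipolar cycloaddition of a nitrile sulfide to an alkene.

Take the left-hand molecule. It is a benzene ring with two substituents meta to each other: a trifluoroacetyl group, whose carbonyl carbon bears the trifluoromethyl group, and the chain of C9, N6 and S8. In that chain C9 is bonded to the benzene ring and joined to N6 by a triple bond. N6 carries a formal positive charge, and S8, bonded to N6 alone, carries a formal negative charge. The second molecule is methyl vinyl ether, with a methoxy group on C4 and a double bond from C4 to C7, a methylene end.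

The right-hand side is one molecule, a five-membered ring that holds sulfur and nitrogen and carries no formal charges. The new bond C9-C7 joins the methylene end to the carbon bearing the benzene ring. The new bond S8-C4 joins the sulfur to the carbon bearing the methoxy group. C9-N6 drops to a double bond, and C7-C4 drops to a single bond. C4 is a stereocentre in the product, drawn as one configuration.

The class is one in which two molecules become one; the two reaction energies told here are taken between the separate, relaxed molecules of the two sides, as the product side's energy less the reactant side's; the geometries, the harmonic frequencies and the energies all come from one level, B3LYP-D3(BJ)/def2-SVP in the gas phase. This step's reaction energy: -45.0 kcal/mol in electronic energy, -41.7 kcal/mol with zero-point energy; the correction is +3.3 kcal/mol. The correction is a change in zero-point energy, the energy that every vibration keeps even at absolute zero: one molecule made from two has more vibrations than the two had together. Taking every class together, over 22,029 computed steps in which two molecules become one, none larger than 28 non-hydrogen atoms, the median correction is +4.5 kcal/mol, four in five from +3.4 kcal/mol to +5.6 kcal/mol; where no class is known, add 4.5 kcal/mol to the electronic reaction energy and keep a margin of 1.1 kcal/mol. That count is mostly of cycloadditions, though, and a whole class of any kind can lie outside its margin. For the 792 steps counted in this class alone the correction has a median of +3.8 kcal/mol and spans +3.3 kcal/mol to +4.6 kcal/mol in four cases of five; this step lies at the lower end of that range. The class's rule gives a further step's reaction energy with zero-point energy as its electronic reaction energy plus 3.8 kcal/mol, give or take 0.8 kcal/mol (how far that range reaches from its median); the margins told here describe the correction's spread, not the reaction energy's accuracy. Worked on this step, the rule by the count of molecules gives -40.5 kcal/mol; computed: -41.7 kcal/mol; 1.2 kcal/mol apart, outside the count's margin of 1.1 kcal/mol. With the class known, -45.0 kcal/mol plus 3.8 kcal/mol comes to -41.2 kcal/mol, which leaves 0.5 kcal/mol to the computed -41.7 kcal/mol, inside the class's margin of 0.8 kcal/mol; on this step the class's rule is the closer of the two. B3LYP-D3(BJ)/def2-SVP puts this step's electronic reaction energy too high: on the same geometries ωB97M-V/def2-TZVP gives -53.1 kcal/mol.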